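What would someone think on seeing `C[C:2](C)([NH:6]N)[CH2:9][CH3:1]` beside `C[C:2](C)=[CH2:9]` and `N[NH:6][CH3:1]`? The forecaster pictured a methyl carbon handed from one atom to another inside a small ring. It reasoned that a carbon group should be costlier to hand over than a hydrogen, since a methyl carbon could not bond well to two partners at once. The forecaster argued that two firm single bonds would have to give while the only return at the saddle point would be a weak new contact to nitrogen. The forecaster therefore expected a very high barrier. It thought that the methyl groups on the quaternary carbon and the amino group on the nitrogen might ease things a little. The forecaster expected the products to lie above the reactant, and it inferred that the transition state should be late. The forecaster guessed that the new carbon-nitrogen contact would stand about midway between bonded and apart, and it expected the old carbon-nitrogen bond to be somewhat longer than the new one.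

What do the drawn structures fix by themselves? In the reactant C2 carries two methyl groups, N6 and C9, and C9 carries C1. In the products C1 sits on N6, and C2 and C9 share a double bond. So C1-N6 forms, C9-C1 breaks and C2-N6 breaks. The four atoms C2, C9, C1 and N6 make up the ring of the transition state.

What has to be known next is where these atoms stand at the saddle point. The calculation gives 2.00 Å for C1-N6 and 2.52 Å for C9-C1 and 1.59 Å for C2-N6 at the transition state.

Distances alone do not say how much bonding is left. A measure is needed, and here the bond orders are of Wiberg's kind, in the IAO basis and the charges are IAO charges, at B3LYP-D3(BJ)/def2-SVP on the data set's geometries. By that measure the calculation gives a C1-N6 bond order of 0.48 at the transition state and a C9-C1 bond order of 0.44. For the two bonds that break, the bond order of C2-N6 at the transition state, 0.80, is larger than that of C9-C1, 0.44. The bond that becomes the double bond shows a C2-C9 bond order of 1.13 at the transition state. How large a share of its change has each made? On the new bond: C1-N6 has made 46% of its change in bond order. On the two bonds that break: C9-C1 has made 57% of its change in bond order, and C2-N6 has made 19% of its change in bond order. The calculation adds that at the transition state, C9-C1 is further along than C2-N6. Over the set, on average the three forming and breaking bonds stand at 41% of their change in bond order at the transition state, and the calculation gives a synchronicity of 0.74 at the transition state.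

Where does the charge sit in the ring? The calculation gives 0.16 e on C2 at the transition state and -0.17 e on N6. The two carbon atoms of the breaking carbon-carbon bond carry -0.36 e on C1 and -0.52 e on C9.

Only now does the question of height make sense, and it needs a convention: barriers are counted from the reactant as the data set optimised it on its own; unless something else is named they are given in electronic energy, in the gas phase, at B3LYP-D3/TZVP. The RGD1 data set gives the energies, at B3LYP-D3/TZVP; ours, on the set's geometries, are the bond orders and charges, at B3LYP-D3(BJ)/def2-SVP; the set assigned the saddle point to this reaction with a trained classifier, and it reports no path followed from it at a DFT level. For the forward direction the calculation gives a barrier in electronic energy at B3LYP-D3/TZVP in the gas phase (above the reactant as the data set optimised it on its own) that comes to 98.6 kcal/mol. Between the two sides it gives a 21.5 kcal/mol reaction energy in electronic energy at B3LYP-D3/TZVP in the gas phase (between the molecules of the two sides, each as the data set optimised it on its own). For the way back it gives a 77.2 kcal/mol reverse barrier in electronic energy at B3LYP-D3/TZVP in the gas phase (above the separate products, each as the data set optimised it on its own).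

What became of each item? On the height: the blind forecast of 72.0 kcal/mol for the barrier in electronic energy at B3LYP-D3/TZVP in the gas phase (above the reactant as the data set optimised it on its own) was 26.6 kcal/mol too low. On the new bond's length: the blind forecast of 2.05 Å for C1-N6 at the transition state was 0.05 Å too long, which counts as a hit. On the length of the old bond to nitrogen: the forecast of 2.15 Å for C2-N6 was 0.56 Å too long. On the look of the saddle point: the blind forecast that the transition state would be late does not hold: the saddle point is central.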